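Here is the step, and I read it the way a stranger would: `[H]/[N:6]=[CH:1]/[C:2](C)(C#N)[CH3:3]>>C/[C:2](C#N)=[CH:1]\[NH:6][CH3:3]`. The forecaster thought at once of one intramolecular shift of a methyl group. I go through the drawing atom by atom. On the left, C2 carries two methyl groups, a cyano group and C1. C1 is doubly bonded to N6, and N6 carries a hydrogen. On the right, one of those methyl groups, C3, is bonded to N6. The cyano group and the other methyl group stay on C2. So I write down the changes. C3-N6 forms and C3-C2 breaks. C2-C1 rises to a double bond and N6-C1 drops to a single bond. The reacting atoms C3, C2, C1 and N6 form a ring of four atoms at the transition state.

Now the height of the climb. The forecaster reasoned that a suprafacial shift with retention at C3 would have no favourable orbital phase match. It reasoned that the methyl carbon would bring no lone pair and no empty orbital to ease the transfer. The forecaster expected a cost above that of any polar or allowed step.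

Next, the shape. The forecaster pictured C3 partly bonded to both C2 and N6. It argued that both partial bonds would have to be substantially formed at once. It concluded that the transition state would be central. C3-C2 should be clearly stretched. C3-N6 should be slightly shorter than C3-C2, since nitrogen would form the shorter bond.

I take those items to the calculation one at a time, energy to begin with. Energies are given in electronic energy at ωB97M-V/def2-TZVP//B3LYP-D3(BJ)/def2-SVP in the gas phase, unless something else is named, and a barrier is counted from the minimum at the reactant end of the path. The two ends of the path come in with a reaction energy in electronic energy between the minima at the two ends of the path at ωB97M-V/def2-TZVP//B3LYP-D3(BJ)/def2-SVP in the gas phase that comes to 5.5 kcal/mol. Next I commit to the climb: the calculation gives a 94.0 kcal/mol barrier in electronic energy above the minimum at the reactant end of the path at ωB97M-V/def2-TZVP//B3LYP-D3(BJ)/def2-SVP in the gas phase. The blind forecast of 66.0 kcal/mol for the barrier in electronic energy above the minimum at the reactant end of the path at ωB97M-V/def2-TZVP//B3LYP-D3(BJ)/def2-SVP in the gas phase was 28.0 kcal/mol too low.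

Now the bond that breaks. The starting structure has a C3-C2 distance of 1.54 Å at the reactant end of the path. I look next at a C3-C2 distance of 2.45 Å at the transition state. The forecast of 2.15 Å for C3-C2 was 0.30 Å too short.

On to the bond that forms. The optimised structure has a C3-N6 distance of 2.11 Å. The forecast of 2.05 Å for C3-N6 was 0.06 Å too short, which counts as a hit. The bond settles at a C3-N6 distance of 1.45 Å at the product end of the path.

That leaves the look of the transition state. The charges are IAO charges and the bond orders are of Wiberg's kind, in the IAO basis, at B3LYP-D3(BJ)/def2-SVP. For the two bonds to the migrating methyl I see C3-N6 with a bond order of 0.41 at the transition state and C3-C2 with a bond order of 0.39. Beside them stand C2-C1 with a bond order of 1.11 and N6-C1 with a bond order of 1.82.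

Then the charges, atom by atom. At the migrating methyl I note C3 with a charge of -0.37 e at the reactant end of the path and then C3 with a charge of -0.29 e at the transition state. At the carbon it leaves I note C2 with a charge of 0.01 e at the reactant end of the path and then C2 with a charge of -0.18 e at the transition state. At the nitrogen I note N6 with a charge of -0.41 e at the reactant end of the path and then N6 with a charge of -0.33 e at the transition state.

How far has each bond come? C3-N6 stands at 40% of its change in bond order, and C3-C2 stands at 60% of its change in bond order. C3-C2 is further along than C3-N6 at the transition state. The two bonds share a synchronicity of 0.80 at the transition state. Along the path the bonds change in one stage. On average the two forming and breaking bonds stand at 50% of their change in bond order at the transition state. The blind forecast that the transition state would be central holds: the transition state is central.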